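`CC(=O)c1ccc([N+:7](=[CH2:5])[C-:9](C#N)[C:6](C)=[O:2])cc1`

Exam question: which bonds change in the step below, what does each reacting atom bear in the product, and how high is the barrier of this step? In the reactant, N7 carries the para-acetylphenyl group, a double bond to the methylene carbon C5 and a single bond to C9, while C9 carries the cyano group and the acetyl carbon C6, which bears a methyl group and the carbonyl oxygen O2: `CC(=O)c1ccc([N+:7](=[CH2:5])[C-:9](C#N)[C:6](C)=[O:2])cc1>>CC(=O)c1ccc([N:7]2[CH2:5][O:2][C:6](C)=[C:9]2C#N)cc1`. The step drawn here, read from left to right, is a ring closure of an acyl azomethine ylide to a 4-oxazoline. N7 has a formal positive charge and its neighbour C9 a formal negative charge. The atoms C5, N7, C9, C6 and O2 make up an open chain, with C5 and O2 at its two ends; C5 bears two hydrogens, and O2 is bonded to C6 alone. The bond that forms is C5-O2, which joins these two ends and closes a five-membered ring. In the same step, N7-C5 drops to a single bond, C6-O2 drops to a single bond, and C9-C6 rises to a double bond. The product, `CC(=O)c1ccc([N:7]2[CH2:5][O:2][C:6](C)=[C:9]2C#N)cc1`, has no formal charges: its new ring holds a methylene carbon C5 between N7 and O2, and a ring double bond whose carbons carry the methyl group on C6 and the cyano group on C9. Counted from the reactant at its lowest located minimum: electronic energies, gas phase, geometries from B3LYP-D3(BJ)/def2-SVP throughout. 6.5 kcal/mol at M06-2X/def2-TZVP, 4.6 kcal/mol at ωB97M-V/def2-TZVP: this step's barrier moves by -1.9 kcal/mol between the two. Computed alike, 55 steps of its class show a median move of -2.7 kcal/mol; between -2.9 kcal/mol and -2.1 kcal/mol fall eight of ten moves: this step lies over the upper end of that span. For a next step of this class computed alike: add the class's median to the barrier at M06-2X/def2-TZVP and allow for 0.6 kcal/mol: in eight of ten or more of these steps the sum lay that near the barrier at ωB97M-V/def2-TZVP. Left as it stands, this step's 6.5 kcal/mol at M06-2X/def2-TZVP lies 1.9 kcal/mol from its barrier at ωB97M-V/def2-TZVP; after the median is added the sum, 3.8 kcal/mol, stands 0.8 kcal/mol away, outside the allowance. The 55 steps counted do not include this step.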